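Which groups sit at the reacting atoms? Take the step as drawn: `C[B:8](C)[C@H:7]1[CH:3]=[CH:5][CH:2]=[C:9]1c1ccoc1>>C[B:8](C)[C@@H:3]1[CH:7]=[C:9](c2ccoc2)[CH:2]=[CH:5]1`. On the left, the dimethylboryl group sits on C7, whose ring neighbours are C3, bearing a hydrogen, and C9, bearing the furyl group. The ring has five carbons. B8-C7 breaks and B8-C3 forms. C7-C9 and C5-C2 each rise to a double bond, while C3-C5 and C2-C9 each drop to a single bond.

The step drawn here, read from left to right, is a [1,5]-sigmatropic shift of a boryl group around a cyclopentadiene ring.

What has to be known next is the cost of this move. The forecaster reasoned that the empty p orbital on boron could interact with the diene during the migration. It pictured a bridged transition structure with boron partially bonded to both C7 and C3. It expected this contact to make the shift easy. And the two ends of the path? The forecaster reasoned that the furyl group would conjugate slightly better in the reactant. It expected the product to gain from having boron away from the furyl-bearing carbon. It concluded that the two effects would nearly cancel and that the product would lie above the reactant.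

Before any energy, a sceptic asks what is being counted. Energies are given in electronic energy at ωB97M-V/def2-TZVP//B3LYP-D3(BJ)/def2-SVP in the gas phase, unless something else is named, and a barrier is counted from the reactant at its lowest located minimum.

How high is the saddle point, then? The calculation gives a barrier of 4.1 kcal/mol in electronic energy above the reactant at its lowest located minimum at ωB97M-V/def2-TZVP//B3LYP-D3(BJ)/def2-SVP in the gas phase. The blind forecast of 15.0 kcal/mol for the barrier in electronic energy above the reactant at its lowest located minimum at ωB97M-V/def2-TZVP//B3LYP-D3(BJ)/def2-SVP in the gas phase lies 10.9 kcal/mol over the calculated value.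

Is that bare figure enough? Zero-point motion leaves a barrier of 4.0 kcal/mol in electronic energy with zero-point energy above the reactant at its lowest located minimum at ωB97M-V/def2-TZVP//B3LYP-D3(BJ)/def2-SVP in the gas phase. Thermal terms bring a barrier of 3.4 kcal/mol in enthalpy above the reactant at its lowest located minimum at ωB97M-V/def2-TZVP//B3LYP-D3(BJ)/def2-SVP in the gas phase. The free energy of activation is the gap in Gibbs energy between the saddle point and the reactant, the quantity that governs the rate of the step. Here the saddle point stands at a barrier of 4.9 kcal/mol in free energy (harmonic, 1 atm) above the reactant at its lowest located minimum at ωB97M-V/def2-TZVP//B3LYP-D3(BJ)/def2-SVP in the gas phase. What of the low vibrations? Reworking them returns a barrier of 4.6 kcal/mol in free energy (low modes after Grimme, 1 atm) above the reactant at its lowest located minimum at ωB97M-V/def2-TZVP//B3LYP-D3(BJ)/def2-SVP in the gas phase. And the standard state? The other choice brings a barrier of 4.9 kcal/mol in free energy (harmonic, 1 M) above the reactant at its lowest located minimum at ωB97M-V/def2-TZVP//B3LYP-D3(BJ)/def2-SVP in the gas phase. Its partner with reworked low modes is a barrier of 4.6 kcal/mol in free energy (low modes after Grimme, 1 M) above the reactant at its lowest located minimum at ωB97M-V/def2-TZVP//B3LYP-D3(BJ)/def2-SVP in the gas phase.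

Is the answer tied to one functional and one basis set? Keeping the structures of the saddle point and of the minima on both sides as B3LYP-D3(BJ)/def2-SVP gave them, the barrier in electronic energy above the reactant at its lowest located minimum in the gas phase is 4.7 kcal/mol at B3LYP-D3(BJ)/def2-SVP, 5.6 kcal/mol at B3LYP-D3(BJ)/def2-TZVP, 4.1 kcal/mol at ωB97X-D/def2-SVP, 4.8 kcal/mol at ωB97X-D/def2-TZVP and 4.1 kcal/mol at ωB97M-V/def2-TZVP. Taking one change at a time, in electronic energy in the gas phase, the change from B3LYP-D3(BJ)/def2-SVP to B3LYP-D3(BJ)/def2-TZVP//B3LYP-D3(BJ)/def2-SVP moves the barrier, counted from the reactant at its lowest located minimum, by 0.9 kcal/mol, which counts as about the same. Next, in electronic energy in the gas phase, the change from B3LYP-D3(BJ)/def2-SVP to ωB97X-D/def2-SVP//B3LYP-D3(BJ)/def2-SVP moves the barrier, counted from the reactant at its lowest located minimum, by 0.6 kcal/mol, which counts as about the same. The third comparison adds that in electronic energy in the gas phase, the change from B3LYP-D3(BJ)/def2-SVP to ωB97X-D/def2-TZVP//B3LYP-D3(BJ)/def2-SVP moves the barrier, counted from the reactant at its lowest located minimum, by 0.1 kcal/mol, which counts as about the same.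

Does a surrounding medium alter the height? For acetonitrile, going from the gas phase to a conductor-like polarizable continuum model of acetonitrile at B3LYP-D3(BJ)/def2-SVP, in electronic energy, moves the barrier, counted from the reactant at its lowest located minimum, by 0.1 kcal/mol, which counts as about the same. A further comparison adds that going from the gas phase to the SMD (solvation model based on density) continuum model of acetonitrile at B3LYP-D3(BJ)/def2-SVP, in electronic energy, moves the barrier, counted from the reactant at its lowest located minimum, by 0.2 kcal/mol, which counts as about the same. For toluene, going from the gas phase to a conductor-like polarizable continuum model of toluene at B3LYP-D3(BJ)/def2-SVP, in electronic energy, moves the barrier, counted from the reactant at its lowest located minimum, by 0.0 kcal/mol, which counts as about the same. Finally, going from the gas phase to the SMD (solvation model based on density) continuum model of toluene at B3LYP-D3(BJ)/def2-SVP, in electronic energy, moves the barrier, counted from the reactant at its lowest located minimum, by 0.0 kcal/mol, which counts as about the same.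

Where does the step lead? The path closes with a reaction energy in electronic energy between the minima at the two ends of the path at ωB97M-V/def2-TZVP//B3LYP-D3(BJ)/def2-SVP in the gas phase that comes to 2.0 kcal/mol. The same minima show a reaction energy in electronic energy between the minima at the two ends of the path at B3LYP-D3(BJ)/def2-SVP in the gas phase that comes to 2.6 kcal/mol. The separate molecules show a reaction energy in electronic energy between the separate, relaxed molecules of the two sides at ωB97M-V/def2-TZVP//B3LYP-D3(BJ)/def2-SVP in the gas phase that comes to 1.3 kcal/mol. On that last quantity, the blind forecast of 1.0 kcal/mol for the reaction energy in electronic energy between the separate, relaxed molecules of the two sides at ωB97M-V/def2-TZVP//B3LYP-D3(BJ)/def2-SVP in the gas phase lies 0.3 kcal/mol under the calculated value and counts as a hit.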